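What the forecaster could see: two structures, the bonds that change, the level, the medium and what was asked. What it could not see: any number from the calculation. The step as drawn is `[N-:8]=[N+:1]=[O:9].COC(=O)c1ccc([C:6]#[CH:2])cc1>>COC(=O)c1ccc(-[c:6]2[o:9][n:1][n:8][cH:2]2)cc1`. The step drawn here, read from left to right, is a 1,3-dipolar cycloaddition of nitrous oxide to an alkyne. Partner A is `[N-:8]=[N+:1]=[O:9]`, which bears N1, N8 and O9, and partner B is `[CH:2]#[C:6]c1ccc(C(=O)OC)cc1`, which bears C2 and C6.

Reading the drawing first. Partner A is a chain of three atoms, N8, N1 and O9, with a negative formal charge on N8 and a positive one on N1. Partner B has a terminal triple bond between C6 and C2. C6 carries the aryl ring with the ester group, and C2 carries a hydrogen. Two bonds form, O9-C6 and N8-C2. The product ring holds five atoms: O9, N1, N8, C2 and C6.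

The forecaster judged partner A to be an exceptionally reluctant dipole. It reasoned that the chain would have to bend considerably to reach the ring geometry. The forecaster thought the product ring would lack deep stabilisation. It argued that both points would demand a great deal of energy. It reasoned that counting from a loosely bound complex would add an entropic cost on top. The forecaster expected the two new contacts to stay long at the saddle point, with the dipole strongly distorted. It reasoned that the oxygen-carbon contact would be the longer one, since closure at the aryl-bearing carbon should come later. It concluded that long contacts and an already bent dipole would mean a central transition state.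

Now the calculation, with the geometry to begin with. The path has a single stage. The optimised saddle point has an O9-C6 distance of 2.22 Å at the transition state. The forecast of 2.35 Å for O9-C6 turned out 0.13 Å too long, which counts as a hit. Moving to the nitrogen end, the structure shows an N8-C2 distance of 1.98 Å. The forecast of 2.10 Å for N8-C2 turned out 0.12 Å too long, which counts as a hit. For scale, the finished ring has an O9-C6 distance of 1.34 Å at the product end of the path and an N8-C2 distance of 1.37 Å.

Lengths are one measure, and a second one needs its convention stated. Bond orders are Wiberg bond orders in the IAO basis and charges are IAO charges, at B3LYP-D3(BJ)/def2-SVP. At the saddle point the two new contacts carry an O9-C6 bond order of 0.25 at the transition state and an N8-C2 bond order of 0.41. Inside the partners, the same structure has an O9-N1 bond order of 1.44, an N1-N8 bond order of 2.11 and a C6-C2 bond order of 2.42. Counting progress bond by bond, O9-C6 has covered 21% of the way to its product bond order. Likewise, N8-C2 has covered 32% of the way to its product bond order. The two forming bonds have made 26% of their change in bond order on average. The blind forecast that the transition state would be central does not hold: the transition state is early.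

Which way does charge move, and what do the orbitals say? The gap from the HOMO of partner A to the LUMO of partner B at B3LYP-D3(BJ)/def2-SVP, 7.5 eV, is larger than the gap from the HOMO of partner B to the LUMO of partner A at B3LYP-D3(BJ)/def2-SVP, 6.3 eV. Behind that gap stand the HOMO of partner B at -6.8 eV at B3LYP-D3(BJ)/def2-SVP and the LUMO of partner A at -0.5 eV at B3LYP-D3(BJ)/def2-SVP. In the saddle-point structure, partner A has taken up 0.09 e of charge at the transition state, and partner B has given up 0.09 e of charge at the transition state.

That leaves the energies. The level is ωB97M-V/def2-TZVP//B3LYP-D3(BJ)/def2-SVP in the gas phase, the energies are given in free energy (low modes after Grimme, 1 atm) and a barrier is counted from the complex of the two partners, unless something else is named. Over the whole step the calculation arrives at a -38.1 kcal/mol reaction energy in free energy (low modes after Grimme, 1 atm) between the minima at the two ends of the path at ωB97M-V/def2-TZVP//B3LYP-D3(BJ)/def2-SVP in the gas phase. The cost of reaching the saddle point can be split by partner. The electronic distortion energy of partner B at B3LYP-D3(BJ)/def2-SVP in the gas phase, 9.4 kcal/mol, is smaller than that of partner A, 29.2 kcal/mol. Set against the distortion of both partners stands an electronic interaction energy of -15.3 kcal/mol between the two distorted partners at the transition state at B3LYP-D3(BJ)/def2-SVP in the gas phase.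

Last comes the climb this note is after. Keeping the structures of the saddle point and of the minima on both sides as B3LYP-D3(BJ)/def2-SVP gave them, the barrier in free energy (low modes after Grimme, 1 atm) above the complex of the two partners in the gas phase is 28.9 kcal/mol at B3LYP-D3(BJ)/def2-SVP, 30.7 kcal/mol at B3LYP-D3(BJ)/def2-TZVP, 29.0 kcal/mol at PBE0-D3(BJ)/def2-SVP, 32.9 kcal/mol at ωB97X-D/def2-SVP and 33.1 kcal/mol at ωB97M-V/def2-TZVP. The blind forecast of 36.0 kcal/mol for the barrier in free energy (low modes after Grimme, 1 atm) above the complex of the two partners at ωB97M-V/def2-TZVP//B3LYP-D3(BJ)/def2-SVP in the gas phase turned out 2.9 kcal/mol too high.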